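As drawn, the diene `[CH2:2]=[CH:7][C:8](=[CH2:1])Cl` carries a chlorine atom on C8, an inner carbon of its four-carbon chain, while C7 bears only hydrogen and both termini, C1 and C2, are methylene ends. The alkene partner `[CH2:3]=[CH:6]C(=O)NC` has its N-methyl amide group on C6; C3 is an unsubstituted methylene end. In the labelled reaction `Cl[C:8]([CH:7]=[CH2:2])=[CH2:1].CNC(=O)[CH:6]=[CH2:3]>>CNC(=O)[C@@H:6]1[CH2:1][C:8](Cl)=[CH:7][CH2:2][CH2:3]1`, C2-C3 forms and C1-C6 forms. C7-C8 rises to a double bond, and C2-C7, C8-C1 and C3-C6 each drop to a single bond. The product `CNC(=O)[C@H:6]1[CH2:3][CH2:2][CH:7]=[C:8](Cl)[CH2:1]1` is a cyclohexene in which the carbon bearing the amide group is joined, through the methylene carbon C1, to the carbon bearing chlorine. At the saddle point the reacting atoms form a ring of six atoms, with the diene s-cis and the approach exo. The saddle point and the minima on both sides were optimised at B3LYP-D3(BJ)/def2-SVP, and every other level treated below is a single point on those geometries.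

Two questions remain open at this stage. How high is the barrier of this step, and by how much does the number differ when another level is applied to the same structures? As to convention, barriers are counted from the separated molecules; unless something else is named they are given in electronic energy, in the gas phase, at B3LYP-D3(BJ)/def2-SVP.

The shifts are taken up before the barriers themselves, beginning with the two basis sets used with one functional. Set against B3LYP-D3(BJ)/def2-SVP, M06-2X/6-31G(d)//B3LYP-D3(BJ)/def2-SVP raises the barrier, counted from the separated molecules, by 1.6 kcal/mol, both in electronic energy in the gas phase. With the second basis set, set against B3LYP-D3(BJ)/def2-SVP, M06-2X/6-311+G(d,p)//B3LYP-D3(BJ)/def2-SVP raises the barrier, counted from the separated molecules, by 3.8 kcal/mol, both in electronic energy in the gas phase. Next in the sequence of levels, set against B3LYP-D3(BJ)/def2-SVP, PBE0-D3(BJ)/def2-TZVP//B3LYP-D3(BJ)/def2-SVP moves the barrier, counted from the separated molecules, by 0.3 kcal/mol, which counts as about the same, both in electronic energy in the gas phase. For the remaining level, set against B3LYP-D3(BJ)/def2-SVP, ωB97X-D/def2-TZVP//B3LYP-D3(BJ)/def2-SVP raises the barrier, counted from the separated molecules, by 6.8 kcal/mol, both in electronic energy in the gas phase.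

What, then, do the reaction energies come to? The geometry's own level yields a reaction energy in electronic energy between the separate, relaxed molecules of the two sides at B3LYP-D3(BJ)/def2-SVP in the gas phase that comes to -47.7 kcal/mol. Among the single points, one finds a reaction energy in electronic energy between the separate, relaxed molecules of the two sides at M06-2X/6-31G(d)//B3LYP-D3(BJ)/def2-SVP in the gas phase that comes to -53.3 kcal/mol. A further single point yields a reaction energy in electronic energy between the separate, relaxed molecules of the two sides at ωB97X-D/def2-TZVP//B3LYP-D3(BJ)/def2-SVP in the gas phase that comes to -48.7 kcal/mol.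

There remain the barriers themselves: on the geometries optimised at B3LYP-D3(BJ)/def2-SVP, the saddle point's and those of the minima on both sides, the barrier in electronic energy above the separated molecules in the gas phase comes to 10.7 kcal/mol at B3LYP-D3(BJ)/def2-SVP, 14.5 kcal/mol at M06-2X/6-311+G(d,p), 12.4 kcal/mol at M06-2X/6-31G(d), 11.0 kcal/mol at PBE0-D3(BJ)/def2-TZVP and 17.5 kcal/mol at ωB97X-D/def2-TZVP.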